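`[O:3]=[C:4]([CH2:1][n:5]1c2c(cccc2)cc1-c1cccs1)[N:6]([CH3:7])[CH2:2][c:8]1ncccc1`

On the carbonyl side, C4 holds O3 and the methylene C1, and C1 leads to the indole nitrogen N5, whose ring carries a thienyl group on the carbon beside N5. On the amine side, N6 holds the methyl C7 and the methylene C2, and C2 leads to C8 of a pyridine ring. Here is the whole molecule: `[O:3]=[C:4]([CH2:1][n:5]1c2c(cccc2)cc1-c1cccs1)[N:6]([CH3:7])[CH2:2][c:8]1ncccc1` The moving part is C4-N6, the bond joining those halves. What happens here is a turn around the bond from carbon to nitrogen in a tertiary amide. Start and end are drawn alike, with no bond made or broken. The source of both energies and geometries is a neural network potential, OrbMol v2.

The forecaster began with N6 donating its lone pair into the carbonyl, and took lost resonance on turning the axis as the bulk of the barrier, with N6 pyramidalizing and the axis stretching toward a single bond at the saddle point. For an isolated molecule, nothing specially stabilized the polar planar form, which pushed the estimate to the lower end of the amide range. The indole nitrogen N5 on C1 was judged to withdraw electrons, strengthening donation from N6 and nudging the barrier up. Against that, C2 started on the same side as the substituted C1, and relief of that crowding in the turned form was thought to trim the barrier, though weak contacts between the pyridine and the indole might offset part of it. The saddle point was pictured with the nitrogen lone pair pointing away from O3, and all this was added into a single estimate for the barrier and the axis.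

Now for what the calculation found. The scale is gas-phase electronic energy, from the starting minimum. The path makes a climb of 19.2 kcal/mol to the saddle point. The path started from a single starting conformer. For the barrier the forecast was 17.0 kcal/mol, 2.2 kcal/mol too low. The end minus the start comes to -0.3 kcal/mol, and the two count as level. The potential imitates ωB97M-V in def2-TZVPD.

Next comes the geometry around the axis. In the first minimum C7 stands on the side of O3, and in the second minimum C2 does. The torsion angle O3-C4-N6-C7 is about 0° in the first minimum, 76° at the saddle and about 170° in the second minimum. The dihedral angle O3-C4-N6-C2 is about 155° in the first minimum, -58° at the saddle point and about 10° in the second minimum. At the transition state C7 and C2 straddle the carbonyl plane and lean toward O3. Just one of the two ways over the top was computed. C4-N6 reads 1.42 Å at the saddle, against 1.36 Å in the first minimum and 1.36 Å in the second minimum. The guess of 1.44 Å for the axis at the transition state lay 0.02 Å too long. In the first minimum the angle sum at N6 is 357°, at the saddle point about 340°, in the second minimum 357°. In the first minimum C4-O3 is 1.22 Å, at the saddle point 1.20 Å, in the second minimum 1.22 Å. C4-C1 goes from 1.53 Å through 1.52 Å in the transition state to 1.53 Å.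

Last, the side chains ride along. C2-C8 turns as well on the way, and a turn about C4-C1 comes with the motion. In the first minimum the torsion N6-C4-C1-N5 is about -40°, at the transition state -51°, in the second minimum about 175°.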